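The alkene partner is `CC/[CH:1]=[CH:9]/C=O`. Its reacting carbons are C1 and C9. C1 bears an ethyl group, and C9 bears the aldehyde group. The other partner is the peracid `FC(F)(F)[C:10](=[O:7])[O:5][OH:4]`. Here the carbon C10 carries a trifluoromethyl group, the carbonyl oxygen O7 and the oxygen O5. O5 is joined to the terminal oxygen O4, and O4 holds the hydrogen H4.

Which bonds must change? The products are the epoxide `CC[C@@H:1]1[O:4][C@H:9]1C=O` and the acid `[O:5]=[C:10]([OH:7])C(F)(F)F`. O4 ends up in a three-membered ring with the two alkene carbons, so C1-O4 forms and C9-O4 forms. The peroxide link O4-O5 breaks. The hydrogen changes its oxygen: O4-H4 breaks and H4-O7 forms. C1-C9 and C10-O7 drop to single bonds, and C10-O5 rises to a double bond.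

What would one expect from the structures alone? The forecaster reasoned that the aldehyde should make the alkene a sluggish partner for an electrophilic oxygen. It thought that the trifluoromethyl group would compensate by sharpening the terminal oxygen and by stabilising the departing fragment. The barrier was therefore expected to stay noticeable in spite of that help.

On timing, the forecaster pictured the oxygen transfer as the event that the alkene resists. It expected the bonds to carbon to develop while the hydrogen would still sit on O4. C9-O4 should thus change before H4-O7, which was expected to form mostly beyond the saddle. The forecaster judged that the deactivated alkene would push the saddle toward the product, but it thought that the peroxide link would still be incompletely broken there, so that its guess was a central transition state. The forecaster assumed one saddle with oxygen transfer followed by the hydrogen relay, and it would call that a path in two stages.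

Two conventions are needed now. For the bonds, the bond orders are of Wiberg's kind, in the IAO basis and the charges are IAO charges. For the heights, energies are given in electronic energy at B3LYP-D3(BJ)/def2-SVP in the gas phase, unless something else is named, and a barrier is counted from the complex of the two partners.

Where does the top of the path lie? In the calculation, the transition state comes at 36% of the stretch of the path in which the bonds change. What to look at there is the distance of O4 from its two carbons, the stretch of the peroxide link, and the place of H4 between its two oxygens: 36% into the stretch of the path in which the bonds change, the electronic energy at B3LYP-D3(BJ)/def2-SVP in the gas phase stands at 15.5 kcal/mol above the complex of the two partners; C1-O4 is 2.01 Å long (bond order 0.32), C9-O4 is 2.18 Å long (0.26), H4-O7 is 1.69 Å long (0.13), O4-H4 is 1.01 Å long (0.73), O4-O5 is 1.81 Å long (0.53).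

How high is that top? The path's own level yields a barrier of 15.5 kcal/mol in electronic energy above the complex of the two partners at B3LYP-D3(BJ)/def2-SVP in the gas phase. On the same geometry, the second level has a barrier of 24.5 kcal/mol in electronic energy above the complex of the two partners at ωB97M-V/def2-TZVP//B3LYP-D3(BJ)/def2-SVP in the gas phase. As to the height, the blind forecast of 17.0 kcal/mol for the barrier in electronic energy above the complex of the two partners at B3LYP-D3(BJ)/def2-SVP in the gas phase lies 1.5 kcal/mol over the calculated value and counts as a hit.

Is the saddle nearer to one end of the bond changes? The blind forecast that the transition state would be central does not hold: judged by how far the bond changes have come, the transition state is early.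

The hydrogen is the next thing to watch, beyond the saddle, together with what remains of the peroxide link. The computed path has this point: 73% into the stretch of the path in which the bonds change, the electronic energy at B3LYP-D3(BJ)/def2-SVP in the gas phase stands at 2.1 kcal/mol above the complex of the two partners; C1-O4 is 1.64 Å long (bond order 0.72), C9-O4 is 1.84 Å long (0.58), H4-O7 is 1.55 Å long (0.24), O4-H4 is 1.08 Å long (0.61), O4-O5 is 2.15 Å long (0.15).

Do the bonds change one after the other? For the peroxide link and the hydrogen's new bond, along the path O4-O5 changes before H4-O7. For the carbon that bears the ethyl group, along the path H4-O7 lags behind C1-O4. The two bonds of the hydrogen itself are a pair: along the path H4-O7 and O4-H4 change together.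

And the carbon beside the aldehyde? The blind forecast that C9-O4 would change before H4-O7 along the path has the numbers leaning in its favour: they put C9-O4 ahead, though not by enough on every measure for a firm call.

There remains the count of stages, where the forecast that the path would run in two stages does not hold: the path has a single stage.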